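`[cH:1]1[cH:9][cH:2][n:10][n:6][cH:7]1.C[Si](C)(C)O[CH:5]=[CH2:4]>>C[Si](C)(C)O[C@@H:5]1[C@H:7]2[CH:1]=[CH:9][C@H:2]([N:10]=[N:6]2)[CH2:4]1`

`[cH:1]1[cH:9][cH:2][n:10][n:6][cH:7]1.CC(=O)O[CH:5]=[CH2:4]>>CC(=O)O[C@H:5]1[C@@H:7]2[CH:1]=[CH:9][C@@H:2]([N:10]=[N:6]2)[CH2:4]1`

Taken from left to right as drawn, each of the two reactions is a Diels-Alder reaction of an azine with an alkene or allene.

The trimethylsiloxy member and the acetoxy member share one left-hand molecule, a six-membered ring with two adjacent nitrogen atoms. Around that ring the atoms run C1, C9, C2, N10, N6, C7. The second left-hand molecule of each member is an alkene with a methylene end, C4, and a substituted carbon, C5. The right-hand side of each member holds one bridged bicyclic molecule. Two new bonds are present there, C2-C4 and C7-C5, and they make C2 and C7 the bridgeheads, linked by three bridges: C1-C9, N10-N6 and C4-C5. No connection between atoms is gone; what is gone is multiple-bond character. C4-C5 drops to a single bond, and C2-N10, N6-C7, C9-C2 and C1-C7 each drop to a single bond. N10-N6 rises to a double bond, and C1-C9 rises to a double bond. The one group changed is the substituent on C5: the trimethylsiloxy group in the trimethylsiloxy member, the acetoxy group in the acetoxy member. Its oxygen is bonded directly to C5 on both sides. The group therefore sits on an atom whose bonds change: on the left-hand side on a carbon of the alkene, on the right-hand side on a bridge carbon bonded to C4 and to the bridgehead C7.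

The four reaction energies are electronic energies, computed for the gas phase; two reaction energies within 1.0 kcal/mol of each other are too close to call; otherwise the more negative one is named as the lower; either member's reaction energy is a difference between the separate, relaxed molecules of the two sides: right-hand side less left-hand side; the four numbers rest on the structures optimised at B3LYP-D3(BJ)/def2-SVP.

For the reaction energy at M06-2X/def2-TZVP the calculation returns -7.4 kcal/mol for the trimethylsiloxy member and -10.7 kcal/mol for the acetoxy member; the difference comes to 3.3 kcal/mol, and the lower value belongs to the acetoxy member.

The trimethylsiloxy member's reaction energy at ωB97M-V/def2-TZVP amounts to -10.1 kcal/mol, the acetoxy member's to -13.7 kcal/mol; the difference comes to 3.6 kcal/mol, and the lower value belongs to the acetoxy member.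

The difference, the acetoxy member's reaction energy less the trimethylsiloxy member's, is itself a reaction energy: that of a formal exchange, the acetoxy member's reaction run forwards and the trimethylsiloxy member's run backwards.

The shifts from M06-2X/def2-TZVP to ωB97M-V/def2-TZVP are -2.7 kcal/mol (the trimethylsiloxy member) and -3.0 kcal/mol (the acetoxy member); the difference between the two changes by 0.3 kcal/mol, from -3.3 kcal/mol to -3.6 kcal/mol.

In this class, where 319 pairs of 277 reactions are counted, a pair's difference changes by a median of 0.3 kcal/mol, against 2.9 kcal/mol for a reaction energy alone, both as sizes; in eight pairs out of ten the change is 0.7 kcal/mol or less; ranking is possible at M06-2X/def2-TZVP for 234 pairs: at ωB97M-V/def2-TZVP the ranking comes out the same in 206, opposite in none, too close to call in 28; this pair was itself counted for the class.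

Looking ahead to the next pair of this class, estimate the difference at ωB97M-V/def2-TZVP by the one at M06-2X/def2-TZVP; eight times out of ten the two lie within 0.7 kcal/mol; of the 234 ranked pairs the ranking survives in 206; single reaction energies are shifted at least twice as much, 2.9 kcal/mol against 0.3 kcal/mol in the median; the counts compare one setting with the other and give no verdict on either level.

This pair: a change of 0.3 kcal/mol in the difference, within the 0.7 kcal/mol that covers eight pairs in ten; the acetoxy member stays the lower member, at M06-2X/def2-TZVP and at ωB97M-V/def2-TZVP.

How often such an estimate holds was counted on some computed cases of the class; for further cases it may hold less often.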